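What happens, bond by bond, when nitrous oxide meets this fluorinated alkyne?

Let us take it slowly and start from the drawing: `[N-:6]=[N+:1]=[O:9].Fc1c(F)c(F)c([C:7]#[CH:5])c(F)c1F>>Fc1c(F)c(F)c(-[c:7]2[n:6][n:1][o:9][cH:5]2)c(F)c1F`

The left-hand molecule is a chain of three atoms. N6 stands at one end with the formal negative charge, N1 stands in the middle with the formal positive charge, and O9 stands at the other end. The second molecule has a carbon-carbon triple bond between C5 and C7. C5 is the terminal carbon and carries a hydrogen. C7 carries a benzene ring with five fluorine atoms, one on each remaining ring position, and two of these fluorines sit on the ring carbons next to the one bonded to C7.

Now read around the new ring on the right of the drawing: O9 to C5, C5 to C7, C7 to N6, N6 to N1, and N1 back to O9. That ring has five members. Two bonds form, O9-C5 and N6-C7. The hydrogen stays on C5, and the fluorinated ring stays on C7.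

The step drawn here, read from left to right, is a 1,3-dipolar cycloaddition of nitrous oxide to an alkyne.

Before we walk along the path, we need two conventions. Energies are given in electronic energy at B3LYP-D3(BJ)/def2-SVP in the gas phase and a barrier is counted from the complex of the two partners, unless something else is named. The bond orders are of Wiberg's kind, in the IAO basis and the charges are IAO charges.

Watch the pairs O9 with C5 and N6 with C7: at 5% of the stretch of the path in which the bonds change, the electronic energy at B3LYP-D3(BJ)/def2-SVP in the gas phase is 19.9 kcal/mol above the complex of the two partners, with O9-C5 at 2.31 Å (bond order 0.09), N6-C7 at 2.40 Å (0.08).

Where does the transition state lie? 34% of the stretch of the path in which the bonds change lies before the transition state. Judged by how far the bond changes have come at the transition state, 28% on average (under 40% early, over 60% late), the transition state is early; the per cent of the stretch says where it lies on the way, which is another measure.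

How high is that transition state? The calculation gives a 29.4 kcal/mol barrier in electronic energy above the complex of the two partners at B3LYP-D3(BJ)/def2-SVP in the gas phase. Beside it stands a 32.7 kcal/mol barrier in electronic energy above the complex of the two partners at ωB97M-V/def2-TZVP//B3LYP-D3(BJ)/def2-SVP in the gas phase.

Do O9-C5 and N6-C7 change together, or one after the other? Along the path N6-C7 and O9-C5 change together. The path runs in one stage.

Where along the stretch does each new bond reach the middle of its change? N6-C7 has made half of its change by 53% of the stretch of the path in which the bonds change, and O9-C5 has made half of its change by 55% of that stretch.

Look at O9-C5 and N6-C7 once again: at 98% of the stretch of the path in which the bonds change, the electronic energy at B3LYP-D3(BJ)/def2-SVP in the gas phase is 29.9 kcal/mol below the complex of the two partners, with O9-C5 at 1.38 Å (bond order 1.13), N6-C7 at 1.45 Å (1.15).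

From the point at 98% of that stretch the energy has 9.0 kcal/mol yet to fall to the minimum at the product end of the path. The step comes with a reaction energy that comes to -38.9 kcal/mol in electronic energy between the minima at the two ends of the path at B3LYP-D3(BJ)/def2-SVP in the gas phase.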